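The bonds to be made and broken stand in the labelled reaction `CC(=O)c1ccc([C:4]#[N+:9][CH-:3][C:2](C(F)(F)F)=[CH2:6])cc1>>CC(=O)c1ccc([C:4]2=[N:9][CH:3]=[C:2](C(F)(F)F)[CH2:6]2)cc1`. C4-C6 forms as the new bond, and no bond breaks. C2-C6 drops to a single bond and C3-C2 rises to a double bond. C4-N9 is drawn triple on the left and double on the right. The aryl ring with its acetyl group stays on C4, the trifluoromethyl group stays on C2, and C4, N9, C3, C2 and C6 make up a five-membered ring in the product as drawn. As drawn, from left to right, this step is a 1,5-electrocyclisation of a C-vinyl nitrile ylide. The saddle point of this step and the minima on both sides were optimised at B3LYP-D3(BJ)/def2-SVP, and each further level here is a single point on those geometries. How high is the barrier to closing C4-C6, what is the reaction energy, and how far do these numbers differ from one level to the next? Energies are given in electronic energy at B3LYP-D3(BJ)/def2-SVP in the gas phase and a barrier is counted from the reactant at its lowest located minimum, unless something else is named.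

Starting from `C=C([CH-][N+]#Cc1ccc(C(C)=O)cc1)C(F)(F)F`, the calculation arrives at a 13.1 kcal/mol barrier at B3LYP-D3(BJ)/def2-SVP in the gas phase, in electronic energy, above the reactant at its lowest located minimum. The path ends at `CC(=O)c1ccc(C2=NC=C(C(F)(F)F)C2)cc1`, and the step as a whole carries a -43.4 kcal/mol reaction energy at B3LYP-D3(BJ)/def2-SVP in the gas phase, in electronic energy, between the reactant and the product, each at its lowest located minimum. The single points come next, one level after another. The first is B3LYP/6-31G(d). This single point gives a 13.0 kcal/mol barrier at B3LYP/6-31G(d)//B3LYP-D3(BJ)/def2-SVP in the gas phase, in electronic energy, above the reactant at its lowest located minimum. For the step as a whole, it yields a -44.5 kcal/mol reaction energy at B3LYP/6-31G(d)//B3LYP-D3(BJ)/def2-SVP in the gas phase, in electronic energy, between the reactant and the product, each at its lowest located minimum. As for the shift, in electronic energy in the gas phase, the change from B3LYP-D3(BJ)/def2-SVP to B3LYP/6-31G(d)//B3LYP-D3(BJ)/def2-SVP moves the barrier, counted from the reactant at its lowest located minimum, by 0.1 kcal/mol: the two values count as about the same.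

The next level, ωB97X-D/def2-SVP, shares its basis set with the level of the optimisation. Its single point comes to an 11.7 kcal/mol barrier at ωB97X-D/def2-SVP//B3LYP-D3(BJ)/def2-SVP in the gas phase, in electronic energy, above the reactant at its lowest located minimum. The step as a whole here carries a -52.5 kcal/mol reaction energy at ωB97X-D/def2-SVP//B3LYP-D3(BJ)/def2-SVP in the gas phase, in electronic energy, between the reactant and the product, each at its lowest located minimum. As to the shift, in electronic energy in the gas phase, the change from B3LYP-D3(BJ)/def2-SVP to ωB97X-D/def2-SVP//B3LYP-D3(BJ)/def2-SVP lowers the barrier, counted from the reactant at its lowest located minimum, by 1.4 kcal/mol.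

The remaining level, M06-2X/6-311+G(d,p), brings a different functional and a different basis set. Its single points return an 11.7 kcal/mol barrier at M06-2X/6-311+G(d,p)//B3LYP-D3(BJ)/def2-SVP in the gas phase, in electronic energy, above the reactant at its lowest located minimum. For the whole step they return a -50.2 kcal/mol reaction energy at M06-2X/6-311+G(d,p)//B3LYP-D3(BJ)/def2-SVP in the gas phase, in electronic energy, between the reactant and the product, each at its lowest located minimum. Here the shift completes the series: in electronic energy in the gas phase, the change from B3LYP-D3(BJ)/def2-SVP to M06-2X/6-311+G(d,p)//B3LYP-D3(BJ)/def2-SVP lowers the barrier, counted from the reactant at its lowest located minimum, by 1.4 kcal/mol.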